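What can be said about the barrier of a reaction before anything is computed for the molecule itself? The starting point is the drawing. The reactant `O=c1[nH]c([NH2:3])[cH:1]o1` is a ring of five atoms that holds one oxygen atom, one nitrogen atom bearing a hydrogen, and a ring carbon that carries an exocyclic oxygen. An amino group, whose nitrogen is N3, stands on the ring carbon next to C1, and C1 carries the hydrogen H1 and is bonded to the ring oxygen. In the product `O=c1[nH]c([NH3+:3])[c-:1]o1` the same hydrogen sits on nitrogen. Two bonds change: C1-H1 breaks, and N3-H1 forms. The product is drawn with a positive formal charge on N3 and a negative formal charge on C1, two atoms held apart by a single ring carbon. H1 travels from C1 to N3 across that carbon, so the reacting atoms close a ring of four atoms at the transition state. How high does such a passage lie, and where on the path does its summit stand?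

An energy needs its convention, and what follows is electronic energy at ωB97M-V/def2-TZVP on geometries from B3LYP-D3(BJ)/def2-SVP in the gas phase wherever nothing else is named, with each barrier counted from the minimum at the reactant end of the path. For this molecule the calculation finds a barrier of 82.2 kcal/mol in electronic energy above the minimum at the reactant end of the path at ωB97M-V/def2-TZVP//B3LYP-D3(BJ)/def2-SVP in the gas phase. The charge-separated product lies at a reaction energy of 70.2 kcal/mol in electronic energy between the minima at the two ends of the path at ωB97M-V/def2-TZVP//B3LYP-D3(BJ)/def2-SVP in the gas phase. As for the position of the summit, the transition state is late.

How much of this was within reach from other reactions with the same change of bonds? What makes them one class, and over which of them is counted? The class is defined by the bonds that form and break (N3-H1 forms, and C1-H1 breaks), by one reactant molecule and by the data set of Grambow, Pattanaik and Green, computed anew at B3LYP-D3(BJ)/def2-SVP; nothing else is shared by rule. The numbers of the class are counted over 52 of the reactions of this class from the data set of Grambow, Pattanaik and Green that we have computed anew, drawn by lot, each with a path of our own that joins its two ends. The anchor is a median barrier of the class of 75.6 kcal/mol in electronic energy above the minimum at the reactant end of the path. Toward the bottom of the spread stands a 10th-percentile barrier of the class of 64.9 kcal/mol. The median is a number of the class and not the barrier of this reaction. Applied to the present molecule, the class card's estimate of 75.3 kcal/mol for the barrier in electronic energy above the minimum at the reactant end of the path at ωB97M-V/def2-TZVP//B3LYP-D3(BJ)/def2-SVP in the gas phase, made without this reaction, came out 6.9 kcal/mol too low. How reliable is such a card over its own reactions? The test by omission yields a mean absolute error of 8.9 kcal/mol for the card's own estimate of the barrier in electronic energy (the median of the other members), each member left out in turn.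

The same procedure can be asked about the geometry of the saddle point. How far has H1 left C1, and how close has it come to N3? For the breaking bond the spread runs from a 10th-percentile C1-H1 length of 1.35 Å at the transition states of the class through a median C1-H1 length of 1.39 Å to a 90th-percentile C1-H1 length of 1.57 Å. For the forming bond the upper part of the spread is marked by a 90th-percentile N3-H1 length of 1.25 Å. The optimised saddle point of this reaction has lengths of 1.27 Å for N3-H1 and 1.57 Å for C1-H1 at the transition state. For the breaking bond, the class card's estimate of 1.39 Å for C1-H1 at the transition state, made without this reaction, came out 0.18 Å too short. For the forming bond, the class card's estimate of 1.18 Å for N3-H1 at the transition state, made without this reaction, came out 0.09 Å too short. Lengths of two different kinds of bond say nothing directly about progress, which is read from bond orders; the bond orders are of Wiberg's kind, in the IAO basis, at B3LYP-D3(BJ)/def2-SVP. On that scale, C1-H1 and N3-H1 are about equally far along at the transition state.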